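Start with what the drawing shows. In `N[C:3](=O)/[N+:1]([O-:4])=[CH:7]\O` the nitrogen N1 carries a formal positive charge and three neighbours: the carbamoyl carbon C3, the negatively charged oxygen O4, and the carbon C7, to which it is doubly bonded. C7 bears a hydroxyl group and a hydrogen. In the product `N[C:3](=O)[CH:7](O)[N:1]=[O:4]` the carbamoyl group sits on C7, and N1 is drawn with a double bond to O4. Going from one drawing to the other, C3-N1 breaks and C7-C3 forms. C7-N1 drops to a single bond, and N1-O4 rises to a double bond. The carbamoyl carbon has to cross from one end of C7-N1 to the other, so the reacting atoms C3, N1 and C7 make a ring of three atoms at the transition state.

What would one expect from the structures alone? The forecaster reasoned that the link between the carbamoyl carbon and the positively charged nitrogen should be weak and polarised, so that it would stretch readily. It thought that the oxygen on nitrogen could push electron density toward nitrogen as that link loosens. The forecaster pictured the hydroxyl-bearing carbon as nucleophilic and expected it to reach the migrating carbon from a distance. The new carbon-carbon contact was expected to remain long at the saddle, because that carbon would also have to pyramidalise and give up its double bond. The forecaster therefore expected the cleavage to run ahead of the bond making. For the barrier, the forecaster judged that the weak link and the oxygen lone pairs should help, while it thought that the three-membered arrangement and a product without strong stabilisation would keep the cost up.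

Now the geometry of the saddle point. The optimised structure has 2.19 Å for C7-C3 and 2.10 Å for C3-N1 at the transition state. For the forming bond, the forecast of 2.10 Å for C7-C3 is 0.09 Å shorter than the calculated value and counts as a hit. The forecast of 2.05 Å for C3-N1 is 0.05 Å shorter than the calculated value and counts as a hit.

How far has each bond come? A word on terms: by bond order is meant the Wiberg bond order in the IAO basis, by charge the IAO charge, at B3LYP-D3(BJ)/def2-SVP. In the calculation, C3-N1 has made 75% of its change in bond order at the transition state, while C7-C3 has made 27% of its change in bond order. Along the path C3-N1 changes before C7-C3. On the question of sequence at the saddle, the blind forecast that C3-N1 would be further along than C7-C3 at the transition state holds: at the transition state, C3-N1 is further along than C7-C3.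

That leaves the height of the climb. The convention for energies: unless something else is named, an energy here is an electronic energy at ωB97M-V/def2-TZVP on geometries from B3LYP-D3(BJ)/def2-SVP in the gas phase, and a barrier is counted from the minimum at the reactant end of the path. The migration comes with a 46.7 kcal/mol barrier in electronic energy above the minimum at the reactant end of the path at ωB97M-V/def2-TZVP//B3LYP-D3(BJ)/def2-SVP in the gas phase. The step ends with an 11.1 kcal/mol reaction energy in electronic energy between the minima at the two ends of the path at ωB97M-V/def2-TZVP//B3LYP-D3(BJ)/def2-SVP in the gas phase. As to the height, the blind forecast of 31.0 kcal/mol for the barrier in electronic energy above the minimum at the reactant end of the path at ωB97M-V/def2-TZVP//B3LYP-D3(BJ)/def2-SVP in the gas phase lies 15.7 kcal/mol under the calculated value.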